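Let us put the step on the board and look at it for a while: `CC(C)(C)[N+:8](=[CH2:1])[O-:4].O=C[CH:5]=[CH2:2]>>CC(C)(C)[N:8]1[CH2:1][CH2:2][C@H:5](C=O)[O:4]1`. The forecaster pictured a strong and compact dipole with a bare carbon end. As drawn, from left to right, this step is a 1,3-dipolar cycloaddition of a nitrone to an alkene. Partner A is `[CH2:1]=[N+:8]([O-:4])C(C)(C)C`, which bears C1, O4 and N8, and partner B is `[CH2:2]=[CH:5]C=O`, which bears C2 and C5.

We read the drawing before anything else. In partner A, N8 carries the tert-butyl group and the formal positive charge, O4 carries the formal negative charge, and C1 is a methylene end. In partner B, C2 is the methylene end of the double bond and C5 carries the formyl group. Two bonds form, C1-C2 and O4-C5, and the product `CC(C)(C)[N:8]1[CH2:1][CH2:2][C@H:5](C=O)[O:4]1` is a ring of five atoms: N8, C1, C2, C5 and O4. C1-N8 and C2-C5 each drop to a single bond. The tert-butyl group stays on N8, and the formyl group stays on C5.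

Now we follow the forecaster's line of thought. The forecaster reasoned that the formyl group should pull density out of the double bond. The forecaster concluded that C2 should be the electrophilic end. The forecaster expected the filled orbital of partner A to push into the empty orbital of partner B. That filled orbital should be largest at C1 and O4, and the empty one should be largest at C2. The forecaster inferred that C1-C2 should run ahead of O4-C5 at the transition state. C1-C2 should be the shorter distance, and O4-C5 should be the longer and more loosely formed one. The forecaster expected this pairing to be strongly exothermic. The forecaster concluded that the transition state should be early, with both forming distances still long. The forecaster guessed a figure for the barrier and a figure for each of the two distances.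

Now we turn to the calculation. Here the level is ωB97M-V/def2-TZVP//B3LYP-D3(BJ)/def2-SVP in the gas phase, energies are told in electronic energy and a barrier is measured from the separated molecules, save where something else is named. How high is the climb? The barrier in electronic energy above the separated molecules in the gas phase, always with the saddle point and the minima on both sides as optimised at B3LYP-D3(BJ)/def2-SVP, comes to 5.2 kcal/mol at B3LYP-D3(BJ)/def2-TZVP, 7.3 kcal/mol at ωB97X-D/def2-TZVP and 7.2 kcal/mol at ωB97M-V/def2-TZVP. The blind forecast of 11.5 kcal/mol for the barrier in electronic energy above the separated molecules at ωB97M-V/def2-TZVP//B3LYP-D3(BJ)/def2-SVP in the gas phase turned out 4.3 kcal/mol too high. For the step as a whole, we write down a reaction energy of -33.7 kcal/mol at ωB97M-V/def2-TZVP//B3LYP-D3(BJ)/def2-SVP in the gas phase, in electronic energy, between the separate, relaxed molecules of the two sides.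

Where do the forming bonds stand at the saddle point? Take C1-C2. The optimised structure has a C1-C2 distance of 2.01 Å at the transition state. The forecast of 2.18 Å for C1-C2 turned out 0.17 Å too long. We mark the other forming bond, O4-C5, on the board. The same structure has an O4-C5 distance of 2.40 Å. The forecast of 2.40 Å for O4-C5 turned out exactly right, which counts as a hit. For comparison, the finished ring carries a C1-C2 distance of 1.54 Å at the product end of the path and an O4-C5 distance of 1.44 Å.

What motion carries us across the saddle point? The structure has a single imaginary frequency of 409i cm-1. Of the stretching of the two forming bonds in the imaginary mode, C1-C2 makes up 93%. The path runs in one stage, and along the path C1-C2 changes before O4-C5.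

Next we look at the electrons, and the bond orders are of Wiberg's kind, in the IAO basis and the charges are IAO charges, at B3LYP-D3(BJ)/def2-SVP. We take the frontier orbitals in both directions. The gap from the HOMO of partner B to the LUMO of partner A at B3LYP-D3(BJ)/def2-SVP, 6.6 eV, is larger than the gap from the HOMO of partner A to the LUMO of partner B at B3LYP-D3(BJ)/def2-SVP, 4.0 eV. As for the charge on each partner, partner A has given up 0.14 e of charge at the transition state, and partner B has taken up 0.14 e of charge at the transition state. We can also look at O4, where the drawing places the formal negative charge. On this atom we note a charge of -0.49 e on O4 at the reactant end of the path and a charge of -0.39 e on O4 at the transition state.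

What does the saddle geometry cost each partner? The electronic distortion energy of partner B at B3LYP-D3(BJ)/def2-SVP in the gas phase, 9.2 kcal/mol, is smaller than that of partner A, 12.3 kcal/mol. Against that stands an electronic interaction energy of -23.0 kcal/mol between the two distorted partners at the transition state at B3LYP-D3(BJ)/def2-SVP in the gas phase.

Inside the partners, the saddle point shows a C1-N8 bond order of 1.31 at the transition state, a C2-C5 bond order of 1.44 and an N8-O4 bond order of 1.33. How far have the two new bonds come? The bond order of C1-C2 at the transition state, 0.49, is larger than that of O4-C5, 0.20, with a synchronicity of 0.58 at the transition state. C1-C2 stands at 48% of its change in bond order at the transition state, and O4-C5 stands at 20% of its change in bond order. The two forming bonds have made 34% of their change in bond order on average. The blind forecast that the transition state would be early holds: the transition state is early.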